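`O=[C:1]=[CH:6]/[CH:4]=[CH:7]\[CH:5]=[CH:3]\OC(F)(F)F`

Right, structures. The trifluoromethoxy group sits on C3 through its oxygen, and C3 also carries one hydrogen. C5 stands next to C3, joined to it by a double bond. At the other end of the chain, C1 is the ketene carbon: it holds the carbonyl oxygen by one double bond and C6 by another. Between these two ends run C6, C4, C7 and C5, all of them carbons with one hydrogen each. The step as drawn: `O=[C:1]=[CH:6]/[CH:4]=[CH:7]\[CH:5]=[CH:3]\OC(F)(F)F>>O=[C:1]1[CH:6]=[CH:4][CH:7]=[CH:5][C@H:3]1OC(F)(F)F`.

The step drawn here, read from left to right, is a six-electron ring closure of a dienylketene to a cyclohexa-2,4-dienone.

Now I go through the bonds. C1-C3 is the one new bond, and it closes the ring. The ring of the product as drawn has six atoms. C6-C4 rises to a double bond. C7-C5 rises to a double bond. C1-C6 drops to a single bond. C4-C7 drops to a single bond, and so does C5-C3. Nothing breaks in the drawing. C1 stays bonded to its oxygen, and C3 keeps its hydrogen and its trifluoromethoxy group. Every change sits in the chain of six carbons.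

That is the bookkeeping done. What is open is the path: where its highest point lies, how high it is, and how the changes share out along it. I need my terms in place for that. What follows is electronic energy at B3LYP-D3(BJ)/def2-SVP in the gas phase wherever nothing else is named, with each barrier counted from the minimum at the reactant end of the path. The charges are IAO charges and the bond orders are of Wiberg's kind, in the IAO basis.

I take the questions one at a time. Where does the transition state lie? The transition state comes at 38% of the stretch of the path in which the bonds change. I note that and move on. How far have the bond changes come at that point? Judged by how far the bond changes have come, the transition state is early.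

The bond to watch there is C1-C3. 38% into the stretch of the path in which the bonds change, the electronic energy at B3LYP-D3(BJ)/def2-SVP in the gas phase stands at 7.3 kcal/mol above the minimum at the reactant end of the path; C1-C3 is 2.20 Å long (bond order 0.27).

How high is the barrier, then? The calculation finds a barrier of 7.3 kcal/mol in electronic energy above the minimum at the reactant end of the path at B3LYP-D3(BJ)/def2-SVP in the gas phase. Beside that stands a barrier of 11.5 kcal/mol in electronic energy above the minimum at the reactant end of the path at ωB97M-V/def2-TZVP//B3LYP-D3(BJ)/def2-SVP in the gas phase.

I walk on along the path. How many stages does the change of the bonds take? Along the path the bonds change in one stage. Where does C1-C3 reach the middle of its change? C1-C3 reaches half of its change at 53% of the stretch of the path in which the bonds change.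

I look at C1-C3 once again. 95% into the stretch of the path in which the bonds change, the electronic energy at B3LYP-D3(BJ)/def2-SVP in the gas phase stands at 16.4 kcal/mol below the minimum at the reactant end of the path; C1-C3 is 1.67 Å long (bond order 0.85). At 95% of that stretch the path is not yet at its end: the energy there lies 7.0 kcal/mol above the minimum at the product end of the path. The step as a whole carries a -23.4 kcal/mol reaction energy in electronic energy between the minima at the two ends of the path at B3LYP-D3(BJ)/def2-SVP in the gas phase.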